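The path begins at its reactant end, with every bond still as drawn on the left of `[CH2:1]=[N+:6]=[N-:7].C[C:8]1=[CH:3]C(=O)OC1=O>>C[C@@:8]12C(=O)OC(=O)[C@@H:3]1[CH2:1][N:6]=[N:7]2`. The step drawn here, read from left to right, is a 1,3-dipolar cycloaddition of a diazo compound to an alkene.

Two molecules stand at this end. The diazo compound is diazomethane, `[CH2:1]=[N+:6]=[N-:7]`: a methylene carbon, C1, is joined to N6, and N6 is joined to the terminal nitrogen, N7. N6 carries the formal positive charge and N7 the formal negative charge, while C1 bears two hydrogens and no other substituent. The alkene, `C[C:8]1=[CH:3]C(=O)OC1=O`, is a cyclic anhydride. Its ring has five atoms: C3, C8, two carbonyl carbons and the oxygen that links those two. The alkene double bond, C3-C8, lies within this ring. Its two carbons carry different groups. C8 bears a methyl group and is joined to one of the ring carbonyl carbons; C3 bears a hydrogen and is joined to the other. Each alkene carbon therefore has a carbonyl group next to it, and the methyl group marks one end of the double bond.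

Two new bonds are drawn in this step. C1-C3 forms between the methylene carbon and the alkene carbon that bears the hydrogen. N7-C8 forms between the terminal nitrogen and the alkene carbon that bears the methyl group. In the same step C1-N6 drops to a single bond and C3-C8 drops to a single bond. N6-N7 is drawn as a double bond on both sides of the arrow. At the saddle point the reacting atoms C1, C3, C8, N7 and N6 form a ring of five atoms.

The product, `C[C@:8]12[N:7]=[N:6][CH2:1][C@H:3]1C(=O)OC2=O`, carries no formal charge. It holds a new ring of five atoms, made up of C1, N6, N7, C8 and C3, and this ring shares the C3-C8 bond with the anhydride ring, so the product is bicyclic. C8 now carries the methyl group, N7, C3 and a carbonyl carbon. C3 carries its hydrogen, C1, C8 and the other carbonyl carbon. C1 stands as a methylene group between C3 and N6.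

Energies are electronic, at B3LYP-D3(BJ)/def2-SVP in the gas phase, counted from the complex of the two partners; how far a bond has come means the share made of its change in Wiberg bond order between the path's two ends. The step has a barrier of 13.1 kcal/mol and a reaction energy of -21.7 kcal/mol. The saddle point has C1-C3 at 2.14 Å (bond order 0.39) and N7-C8 at 2.37 Å (bond order 0.25). On the mean the two forming bonds have come 33% of their way at the saddle point; the 657 steps of its class computed alike show a median of 34%, eight of ten between 27% and 39%: this step lies inside that span. Cut in two at their median reaction energy, -23.3 kcal/mol, these steps part so: the more downhill half has its saddle points at a median of 32%, the other half at 37%: in this class the bonds have come less far at the saddle points of the more downhill steps; this step is of the less downhill half. Three classes, computed alike and ordered by their median reaction energies, each with that median and, behind it, the median of how far the bonds have come at its saddle points: 120 steps of the kind a 1,3-dipolar cycloaddition of an azomethine imine to an alkene: -37.5 kcal/mol, 31%; this step's own class, 657 steps: -23.3 kcal/mol, 34%; 46 steps of the kind a 1,3-shift of a silyl group from nitrogen to oxygen: +9.2 kcal/mol, 51%. In this step's class the bonds have come within 7 points of the class's median in eight of ten or more of the steps: so much to allow for on a next step of the class; less far the more downhill that next step is. For steps of this kind the more reliable ωB97M-V/def2-TZVP puts the reaction energy about 8 kcal/mol lower than B3LYP-D3(BJ)/def2-SVP does, which would make it about -30 kcal/mol for this step. At ωB97M-V/def2-TZVP the median reaction energy for this step's class would be about -31 kcal/mol in place of -23.3 kcal/mol.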